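What stands on the reacting atoms as drawn? The reaction is `CC(=O)/[CH:8]=[N+:2](/C)[O-:6].CC(=O)[C:3](C)=[CH2:1]>>CC(=O)[C@@H:8]1[N:2](C)[O:6][CH2:1][C@:3]1(C)C(C)=O`. C8 carries an acetyl group and a hydrogen, and it is joined to N2. N2 carries a methyl group and O6. In the other molecule, C3 carries an acetyl group and a methyl group, while C1 is a bare methylene end. The step drawn here, read from left to right, is a 1,3-dipolar cycloaddition of a nitrone to an alkene.

What has to change? The bonds C8-C3 and O6-C1 form, C8-N2 drops to a single bond, and C3-C1 drops to a single bond. The product holds a ring of five atoms: C8, N2, O6, C1 and C3. C3 ends up with four carbon neighbours. The transition state in question is the exo one.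

What could be said from the structures alone? The forecaster reasoned that an acetyl group on each partner would make the two a poor match. It expected a barrier above that of a plain nitrone adding to a simple alkene. Two sigma bonds gained for two pi bonds should make the step downhill. The forecaster thought that the new quaternary carbon at C3 would eat into that gain. Lost conjugation in both partners should do the same. The step should then be less downhill than an addition without these two burdens.

Before any of this can be tested, a barrier needs defined terms. The setting, unless another is named: electronic energy, ωB97M-V/def2-TZVP//B3LYP-D3(BJ)/def2-SVP, the gas phase, with a barrier measured from the separated molecules.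

How high is the saddle point on those terms? The calculation finds a 13.2 kcal/mol barrier above the separated molecules, in electronic energy at ωB97M-V/def2-TZVP//B3LYP-D3(BJ)/def2-SVP in the gas phase. On the height of the step, the blind forecast of 15.5 kcal/mol for the barrier in electronic energy above the separated molecules at ωB97M-V/def2-TZVP//B3LYP-D3(BJ)/def2-SVP in the gas phase came out 2.3 kcal/mol too high.

Electronic energy is one choice among several, so what do the others say? With zero-point energy, the answer is a 14.5 kcal/mol barrier above the separated molecules, in electronic energy with zero-point energy at ωB97M-V/def2-TZVP//B3LYP-D3(BJ)/def2-SVP in the gas phase. The enthalpy of activation is the heat that must go in at constant pressure to bring the separated molecules to the saddle point. Enthalpy shows a 13.8 kcal/mol barrier above the separated molecules, in enthalpy at ωB97M-V/def2-TZVP//B3LYP-D3(BJ)/def2-SVP in the gas phase. Free energy comes next, and it brings a 28.8 kcal/mol barrier above the separated molecules, in free energy (harmonic, 1 atm) at ωB97M-V/def2-TZVP//B3LYP-D3(BJ)/def2-SVP in the gas phase. The low modes after Grimme yield a 28.8 kcal/mol barrier above the separated molecules, in free energy (low modes after Grimme, 1 atm) at ωB97M-V/def2-TZVP//B3LYP-D3(BJ)/def2-SVP in the gas phase. Another standard state gives a 26.9 kcal/mol barrier above the separated molecules, in free energy (harmonic, 1 M) at ωB97M-V/def2-TZVP//B3LYP-D3(BJ)/def2-SVP in the gas phase. Both changes at once give a 26.9 kcal/mol barrier above the separated molecules, in free energy (low modes after Grimme, 1 M) at ωB97M-V/def2-TZVP//B3LYP-D3(BJ)/def2-SVP in the gas phase.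

Does the answer rest on the choice of method? With the saddle point and the minima on both sides kept as optimised at B3LYP-D3(BJ)/def2-SVP, the barrier in electronic energy above the separated molecules in the gas phase comes to 7.9 kcal/mol at B3LYP-D3(BJ)/def2-SVP, 19.7 kcal/mol at B3LYP/6-31G(d), 13.5 kcal/mol at ωB97X-D/6-311+G(d,p) and 13.2 kcal/mol at ωB97M-V/def2-TZVP. Each shift can be stated on its own terms. With B3LYP-D3(BJ)/def2-SVP as the reference, B3LYP/6-31G(d)//B3LYP-D3(BJ)/def2-SVP gives a barrier, counted from the separated molecules, that is 11.8 kcal/mol higher, in electronic energy in the gas phase. With B3LYP-D3(BJ)/def2-SVP as the reference, ωB97X-D/6-311+G(d,p)//B3LYP-D3(BJ)/def2-SVP gives a barrier, counted from the separated molecules, that is 5.6 kcal/mol higher, in electronic energy in the gas phase.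

And what of a surrounding medium? At B3LYP-D3(BJ)/def2-SVP, in electronic energy, a conductor-like polarizable continuum model of acetonitrile in place of the gas phase raises the barrier, counted from the separated molecules, by 2.3 kcal/mol, and at B3LYP-D3(BJ)/def2-SVP, in electronic energy, the SMD (solvation model based on density) continuum model of acetonitrile in place of the gas phase raises the barrier, counted from the separated molecules, by 2.4 kcal/mol. A second solvent poses the same question: at B3LYP-D3(BJ)/def2-SVP, in electronic energy, a conductor-like polarizable continuum model of toluene in place of the gas phase raises the barrier, counted from the separated molecules, by 1.4 kcal/mol, and at B3LYP-D3(BJ)/def2-SVP, in electronic energy, the SMD (solvation model based on density) continuum model of toluene in place of the gas phase raises the barrier, counted from the separated molecules, by 2.4 kcal/mol.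

Where does the step lead? The path closes with a reaction energy of -21.9 kcal/mol between the minima at the two ends of the path, in electronic energy at ωB97M-V/def2-TZVP//B3LYP-D3(BJ)/def2-SVP in the gas phase. Beside it stands a reaction energy of -27.4 kcal/mol between the separate, relaxed molecules of the two sides, in electronic energy at ωB97M-V/def2-TZVP//B3LYP-D3(BJ)/def2-SVP in the gas phase. A third value remains: a reaction energy of -13.1 kcal/mol between the minima at the two ends of the path, in electronic energy at B3LYP-D3(BJ)/def2-SVP in the gas phase. The blind forecast of -21.0 kcal/mol for the reaction energy in electronic energy between the separate, relaxed molecules of the two sides at ωB97M-V/def2-TZVP//B3LYP-D3(BJ)/def2-SVP in the gas phase came out 6.4 kcal/mol too high.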